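`CC[B:8](CC)[CH2:5]/[CH:6]=[CH:4]/OC>>CC[B:8](CC)[C@@H:4](OC)[CH:6]=[CH2:5]`

`CC[B:8](CC)[CH2:5]/[CH:6]=[CH:4]/OC(F)(F)F>>CC[B:8](CC)[C@@H:4](OC(F)(F)F)[CH:6]=[CH2:5]`

The two reactions drawn here belong to one class: read from left to right, each is a 1,3-borotropic shift of an allylboron compound.

Common to the methoxy member and the trifluoromethoxy member is the diethylboron unit: B8 carries two ethyl groups, and neither of them takes part in the reaction. Each reactant has B8 bonded to the methylene carbon C5. C5 is joined to C6, and a double bond links C6 to C4, the end of the three-carbon chain remote from boron. In both reactions the new bond B8-C4 forms and B8-C5 breaks, and boron passes from one end of the chain to the other. In the same step, C6-C4 drops to a single bond and C5-C6 rises to a double bond. The one group changed is the group on C4: methoxy in the methoxy member, trifluoromethoxy in the trifluoromethoxy member. Its oxygen atom is bonded directly to C4, so the group sits on an atom that gains a bond. The two groups are identical at that oxygen atom and differ on the carbon beyond it, which bears three hydrogen atoms in one and three fluorine atoms in the other. Each product is an allylboron compound again: C4 carries B8, the changed group, one hydrogen atom and a vinyl group made of C6 and the terminal methylene carbon C5.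

A gap is called only where it is larger than 1.0 kcal/mol; every barrier below is an electronic energy at B3LYP-D3(BJ)/def2-SVP; a barrier means, for both members, the height above the reactant at its lowest located minimum; both media use one set of geometries, optimised in the gas phase.

In the gas phase, the methoxy member has a barrier of 17.9 kcal/mol and the trifluoromethoxy member one of 14.5 kcal/mol: the trifluoromethoxy member has the lower barrier, by 3.4 kcal/mol.

In a conductor-like polarizable continuum model of acetonitrile the barrier is 17.9 kcal/mol for the methoxy member and 14.0 kcal/mol for the trifluoromethoxy member: the trifluoromethoxy member has the lower barrier, by 3.9 kcal/mol.

Set against the gas phase, the conductor-like model of acetonitrile moves the methoxy member's barrier by 0.0 kcal/mol and the trifluoromethoxy member's by -0.5 kcal/mol; taken as the trifluoromethoxy member's barrier less the methoxy member's, the gap is -3.4 kcal/mol in the gas phase and -3.9 kcal/mol in the conductor-like model of acetonitrile, a move of 0.5 kcal/mol.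

Taking the counted pairs of the class together, 130 pairs of 95 reactions, the same change of medium moves a barrier by 2.6 kcal/mol in the median and a pair's gap by 0.3 kcal/mol, sizes without sign; eight of ten gaps move by 0.5 kcal/mol or less; 88 of the pairs have a gap that is called in the gas phase: in the conductor-like model of acetonitrile the order is kept in 82 of these, turned round in none and too close to call in 6; this pair is among those counted.

For a further pair of this class, the gap in the conductor-like model of acetonitrile is usually found within 0.5 kcal/mol of the gap in the gas phase; a single barrier is another matter: its median move, 2.6 kcal/mol, is at least twice the gap's, 0.3 kcal/mol; these numbers leave aside how near the continuum model comes to the truth.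

The gap of this pair moves by 0.5 kcal/mol, which lies within the 0.5 kcal/mol that covers eight cases of ten; the pair's order holds: the trifluoromethoxy member has the lower barrier in the gas phase and in the conductor-like model of acetonitrile.

How often such an estimate holds was counted on some computed cases of the class; for further cases it may hold less often.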